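What sits on the reacting atoms? Start with the diene `FC(F)(F)[C:8]([CH:9]=[CH2:5])=[CH2:4]` and the imine `C/[N:7]=[CH:1]/C1CC1`. The trifluoromethyl group stands on C8, an inner carbon of the diene, and C8 is bonded to the methylene end C4. Its neighbour C9 bears a hydrogen and is bonded to the other methylene end, C5. In the imine, N7 carries a methyl group, and C1 carries a cyclopropyl group and a hydrogen.

Where is the fork? The imine can add in two ways. If C5 bonds to C1 and C4 bonds to N7, you reach the para product: `FC(F)(F)[C:8]([CH:9]=[CH2:5])=[CH2:4].C/[N:7]=[CH:1]/C1CC1>>C[N:7]1[CH2:4][C:8](C(F)(F)F)=[CH:9][CH2:5][C@@H:1]1C1CC1`. If C4 bonds to C1 and C5 bonds to N7, you reach the meta product: `FC(F)(F)[C:8]([CH:9]=[CH2:5])=[CH2:4].C/[N:7]=[CH:1]/C1CC1>>C[N:7]1[CH2:5][CH:9]=[C:8](C(F)(F)F)[CH2:4][C@H:1]1C1CC1`. Each of these comes in an exo and an endo form, with cyclopropyl as the reference group, which gives four paths from one pair of molecules. On every path C1-N7, C4-C8 and C5-C9 drop to single bonds and C8-C9 rises to a double bond. The reacting atoms form a ring of six atoms at the transition state.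

What would you expect from the drawing alone? The forecaster reasoned that C1 was the electrophilic end of the imine. It reasoned that the diene would take on allylic positive character across the three carbons not yet bonded to C1. On the para paths that unit would be C9, C8 and C4, with the trifluoromethyl carbon C8 at its central, least charged position. On the meta paths the trifluoromethyl group would stand on a charged terminus, and the forecaster judged that to be worse. The forecaster thought that the meta approach would also bring the cyclopropyl group near the trifluoromethyl group. Between the two shapes, it expected the exo approach to keep the cyclopropyl group away from the diene framework. The forecaster judged that this exo preference would be smaller than the gap between para and meta. The forecaster expected that the barriers would rise in the order exo para, endo para, exo meta, endo meta.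

Unless something else is named, barriers are counted from the separated molecules and given in electronic energy, in the gas phase, at ωB97M-V/def2-TZVP//B3LYP-D3(BJ)/def2-SVP. On the ranking: the blind forecast that the barriers would rise in the order the exo para path, the endo para path, the exo meta path and the endo meta path holds as far as the calculation tells them apart: in rising order of the barrier in electronic energy above the separated molecules at ωB97M-V/def2-TZVP//B3LYP-D3(BJ)/def2-SVP in the gas phase: the exo para path, 17.9 kcal/mol; the endo para path, 21.1 kcal/mol, and the exo meta path, 21.3 kcal/mol, about the same; the endo meta path, 24.1 kcal/mol.

Now set the rivals side by side. The exo para path is favoured over the endo para path, of the paths computed, and the barrier in electronic energy above the separated molecules at ωB97M-V/def2-TZVP//B3LYP-D3(BJ)/def2-SVP in the gas phase of the exo para path lies 3.2 kcal/mol below that of the endo para path. Across the regiochemical fork, the barrier in electronic energy above the separated molecules at ωB97M-V/def2-TZVP//B3LYP-D3(BJ)/def2-SVP in the gas phase of the exo para path lies 3.4 kcal/mol below that of the exo meta path. The four paths span a range of 6.2 kcal/mol between the lowest and the highest value of the barrier in electronic energy above the separated molecules at ωB97M-V/def2-TZVP//B3LYP-D3(BJ)/def2-SVP in the gas phase in the series.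

What do the four transition states look like? For this part, the charges are IAO charges and the bond orders are of Wiberg's kind, in the IAO basis, at B3LYP-D3(BJ)/def2-SVP. Where do the two new bonds stand? C5-C1 stands at 12% of its change in bond order at the transition state of the exo para path, and C4-N7 stands at 57% of its change in bond order. At the transition state of the exo para path, C5-C1 is less advanced than C4-N7, and the transition state of the exo para path is early. The same saddle point carries a charge of 0.03 e on C1 at the transition state of the exo para path and a charge of -0.14 e on N7.

Now switch both features, regiochemistry and shape. C4-C1 stands at 28% of its change in bond order at the transition state of the endo meta path, and C5-N7 stands at 53% of its change in bond order. At the transition state of the endo meta path, C4-C1 is less advanced than C5-N7, and the transition state of the endo meta path is central. This saddle point carries a charge of 0.04 e on C1 at the transition state of the endo meta path and a charge of -0.21 e on N7.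

Keep the endo shape and return to para. C5-C1 stands at 12% of its change in bond order at the transition state of the endo para path, and C4-N7 stands at 63% of its change in bond order. At the transition state of the endo para path, C5-C1 is less advanced than C4-N7, and the transition state of the endo para path is early.

And the remaining path? C4-C1 stands at 18% of its change in bond order at the transition state of the exo meta path, and C5-N7 stands at 56% of its change in bond order. C5-N7 is further along than C4-C1 at the transition state of the exo meta path, and the transition state of the exo meta path is early. The new bond to N7 leads in bond order on every path, so the forecaster's picture of the diene bonding first to C1 does not hold.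

What about the products? In rising order of the reaction energy in electronic energy between the separate, relaxed molecules of the two sides at ωB97M-V/def2-TZVP//B3LYP-D3(BJ)/def2-SVP in the gas phase: the endo meta path, -36.2 kcal/mol, and the exo meta path, -36.2 kcal/mol, and the endo para path, -36.1 kcal/mol, and the exo para path, -36.1 kcal/mol, about the same.

One last look, at the geometry calculation itself. It comes to a barrier of 11.7 kcal/mol in electronic energy above the separated molecules at B3LYP-D3(BJ)/def2-SVP in the gas phase on the exo para path. Beside that stands a barrier of 17.6 kcal/mol in electronic energy above the separated molecules at B3LYP-D3(BJ)/def2-SVP in the gas phase on the endo meta path. Next comes a barrier of 14.5 kcal/mol in electronic energy above the separated molecules at B3LYP-D3(BJ)/def2-SVP in the gas phase on the endo para path. The fourth entry is a barrier of 14.7 kcal/mol in electronic energy above the separated molecules at B3LYP-D3(BJ)/def2-SVP in the gas phase on the exo meta path.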